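The bonds to be made in `[Cl:2][C:5][Cl:4].CC(C)(c1cccc(C#N)c1)[C:9]#[CH:3]>>CC(C)(c1cccc(C#N)c1)[C:9]1=[CH:3][C@@:5]1([Cl:2])[Cl:4]` are C5-C3 and C5-C9, and the drawing breaks none of the bonds already present. Both new bonds end at C5.

The step drawn here, read from left to right, is an addition of a singlet carbene to an alkyne (a cyclopropene forms).

What is the carbene? It is dichlorocarbene, `[Cl:2][C:5][Cl:4]`: a single carbon, C5, bearing two chlorine atoms, Cl2 and Cl4. C5 carries no hydrogen, and these two chlorines are its only partners in the drawing.

What is the alkyne? It is `[CH:3]#[C:9]C(C)(C)c1cccc(C#N)c1`, a terminal alkyne, and its triple bond joins C3 to C9. C3 is the terminal carbon and bears one hydrogen. C9 bears a quaternary carbon, which carries two methyl groups and a benzene ring. On that ring a cyano group stands meta to the quaternary carbon. The ring, the cyano group and the two methyl groups all lie outside the list of bonds that change.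

Which atoms take part, then? Three carbons do: C5 from the carbene, C3 and C9 from the alkyne. Both ends of the triple bond take up the same carbon. The bonds Cl2-C5 and C5-Cl4 are drawn single on both sides of the arrow.

What is new in the product? `CC(C)([C:9]1=[CH:3][C:5]1([Cl:2])[Cl:4])c1cccc(C#N)c1` holds a three-membered ring of C3, C5 and C9, with C3-C9 drawn as a double bond inside that ring. C5 is now a ring carbon bearing both chlorines, C3 bears its hydrogen, and C9 bears the quaternary carbon.

Counted from the complex of the two partners: electronic energies, gas phase, geometries from B3LYP-D3(BJ)/def2-SVP throughout. The two molecules first bind to a complex that lies 4.5 kcal/mol below them at M06-2X/def2-TZVP; from the separated molecules the saddle point stands at 1.4 kcal/mol: the barriers here count from the complex, where the climb starts.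

5.9 kcal/mol at M06-2X/def2-TZVP, 6.8 kcal/mol at ωB97M-V/def2-TZVP: this step's barrier moves by +0.9 kcal/mol between the two. For that change the class's median is +0.9 kcal/mol over 111 steps computed alike; eight of ten lie between +0.4 kcal/mol and +1.6 kcal/mol; this step lies inside that span. A next step of this class computed alike: its barrier at M06-2X/def2-TZVP plus the class's median, give or take 0.7 kcal/mol, is what to expect at ωB97M-V/def2-TZVP: it held in eight of ten or more of these steps. For this step too the sum came within the allowance: 6.8 kcal/mol, 0.0 kcal/mol from its barrier at ωB97M-V/def2-TZVP; without the median added the miss is 0.9 kcal/mol; this step is one of the 111 steps counted.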